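How high is the barrier of the step `C[C@@H]1C=C(c2nnn(C)n2)C[N@@H+:1]([C@:4](Oc2ccccc2)(OC(C)(C)C)[O-:3])C1.[nH:2]1[c:6](=[O:11])cccc1>>c1(nn(C)nn1)C1=C[C@@H](C)C[N:1](C1)[C@@:4](Oc1ccccc1)([OH:3])OC(C)(C)C.[OH:11][c:6]1cccc[n:2]1`, and how long are O3-H2 and H1-O11 at its transition state?

The forecaster reasoned that the charge-separated substrate should lie very high in energy in the gas phase. It judged the bare alkoxide at O3 to be an extremely strong base. The forecaster thought the ammonium at N1 a fairly strong acid. It concluded that neutralising both charges should be strongly downhill, even after paying for the hydroxypyridine tautomer, which it mistook for the less favoured one; in the gas phase, free hydroxypyridine is slightly more stable than the pyridone. The forecaster reasoned that such a step should be easy with only light atoms moving, and that lost zero-point energy in the stretching modes should ease it further.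

The forecaster pictured one concerted but clearly asynchronous event. It reasoned that O3 should pull H2 first, since the alkoxide should be the stronger base and the pyridone a good donor of that proton. It expected a transient ammonium and pyridonate pair, whose oxygen should then pull H1. At the highest point H2 should therefore lie largely on O3, and H1 should be in flight between N1 and O11.

The step is a proton relay by way of 2-pyridone which converts a zwitterionic tetrahedral adduct into the neutral one. In the substrate, C4 is bonded to O3, to N1, to a phenoxy oxygen and to a tert-butoxy oxygen. N1 bears H1 and the positive charge, and O3 bears the negative charge. The pyridone carries H2 on N2 and has O11 on C6. As drawn, O3-H2 and H1-O11 form, while N1-H1 and N2-H2 break.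

The structures and energies were computed with OrbMol v2, which is a neural network potential. Counting starts at the path's first minimum, with gas-phase free energy (1 atm, 298 K, low modes after Grimme); at the reactant end the molecules lie together as a single complex.

The energy balance of the step is a 0.0 kcal/mol reaction energy, from start to end of the path, the products lying together as one complex. At this level and from this start, the guess of a strongly downhill step did not hold. The climb comes out as a barrier of 3.6 kcal/mol, and the blind forecast of 3.0 kcal/mol for the barrier came out 0.6 kcal/mol too low. The start is one located arrangement of the partners, in one conformer, which need not be the lowest.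

For the two protons on nitrogen, the reactant has N1-H1 at 1.05 Å in the path's first minimum and an N2-H2 distance of 1.05 Å at the path's reactant end. N1-H1 at the transition state, 1.13 Å, is shorter than N2-H2, 1.42 Å. GFN2-xTB supplied the Wiberg bond orders. The nitrogen side shows N1-H1 with a bond order of 0.64 in the transition structure beside N2-H2 with a bond order of 0.29. The oxygen side has O3-H2 with a bond order of 0.57 beside H1-O11 with a bond order of 0.24. Among the carbon-oxygen bonds, the computation finds C4-O3 with a bond order of 1.11 and O11-C6 with a bond order of 1.37. The product, for comparison, has O3-H2 at 1.00 Å at the product end of the path and an H1-O11 distance of 1.00 Å at the path's product end.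

The question asks for two lengths. One is an O3-H2 distance of 1.10 Å at the saddle, and the forecast of 1.08 Å for O3-H2 lay 0.02 Å too short. The other is an H1-O11 distance of 1.42 Å in the transition state, and the forecast of 1.30 Å for H1-O11 lay 0.12 Å too short. The potential stands in for ωB97M-V in def2-TZVPD. The energy of the saddle point was lowered by three tenths of a kcal/mol, a correction fitted to DFT on steps of this kind.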